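Start with the frontier orbitals of the two molecules in this reaction, `C1CC1[C:1]#[N+:3][CH2-:2].CCC[C:9]#[N:4]>>CCC[C:9]1=[N:4][CH2:2][N:3]=[C:1]1C1CC1`, where partner A is `[CH2-:2][N+:3]#[C:1]C1CC1`, which bears C1, C2 and N3, and partner B is `CCC[C:9]#[N:4]`, which bears N4 and C9. As drawn, from left to right, this step is a 1,3-dipolar cycloaddition of a nitrile ylide to a cyano group. The calculation places the HOMO of partner A at -5.3 eV at B3LYP-D3(BJ)/def2-SVP and the LUMO of partner A at -0.2 eV at B3LYP-D3(BJ)/def2-SVP. Beside them stand the HOMO of partner B at -8.9 eV at B3LYP-D3(BJ)/def2-SVP and the LUMO of partner B at 0.7 eV at B3LYP-D3(BJ)/def2-SVP. Two pairings are open to a chemist looking at these orbitals: the HOMO of one molecule with the LUMO of the other, in either direction. The gap from the HOMO of partner A to the LUMO of partner B at B3LYP-D3(BJ)/def2-SVP, 6.0 eV, is smaller than the gap from the HOMO of partner B to the LUMO of partner A at B3LYP-D3(BJ)/def2-SVP, 8.7 eV. Which partner really hands over electrons once the two meet is a question to hold on to until we reach the saddle point.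

Now the drawing itself. In partner A, C1 carries the cyclopropyl ring and is joined to N3 by a triple bond. N3 bears the formal positive charge, and C2, the methylene end, bears the formal negative charge. In partner B, C9 carries the propyl chain and is joined to N4 by a triple bond. Two bonds form, C1-C9 and C2-N4. The product contains a five-membered ring with two nitrogens in it, and both side groups come through untouched. In that ring, C9-N4 and C1-N3 are drawn as double bonds.

How long are the two new bonds at the saddle point, how far has each come, and how much of the old bonding is left? The charges are IAO charges and the bond orders are of Wiberg's kind, in the IAO basis, at B3LYP-D3(BJ)/def2-SVP. The optimised structure has C1-C9 at 2.22 Å and C2-N4 at 2.42 Å at the transition state, along with a single imaginary frequency of 300i cm-1. For comparison, the finished ring has a C1-C9 distance of 1.50 Å at the product end of the path and a C2-N4 distance of 1.45 Å. C1-C9 has covered 28% of the way to its product bond order at the transition state, and C2-N4 has covered 21% of the way to its product bond order. Of the bonds already present, the calculation shows a C9-N4 bond order of 2.60 and a C2-N3 bond order of 1.53. The saddle point is early, and along the path the bonds change in one stage.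

Back to the question of who gives electrons: partner A has given up 0.17 e of charge at the transition state.

Now the energies, and here energies are given in enthalpy at ωB97M-V/def2-TZVP//B3LYP-D3(BJ)/def2-SVP in the gas phase and a barrier is counted from the separated molecules, unless something else is named. What does it cost to bend each partner into shape? The electronic distortion energy of partner A at B3LYP-D3(BJ)/def2-SVP in the gas phase, 13.3 kcal/mol, is larger than that of partner B, 8.1 kcal/mol. Set against that bill is an electronic interaction energy of -14.3 kcal/mol between the two distorted partners at the transition state at B3LYP-D3(BJ)/def2-SVP in the gas phase. How high is the climb for a chemist planning this step? The computed answer is a 10.4 kcal/mol barrier in enthalpy above the separated molecules at ωB97M-V/def2-TZVP//B3LYP-D3(BJ)/def2-SVP in the gas phase. And where does the step end? It finishes with a reaction energy of -59.4 kcal/mol in enthalpy between the separate, relaxed molecules of the two sides at ωB97M-V/def2-TZVP//B3LYP-D3(BJ)/def2-SVP in the gas phase.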